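The forecaster pictured `[Cl:3][C:7][Cl:6].CC[C:8]#[C:4]Cl>>CC[C:8]1=[C:4](Cl)[C@:7]1([Cl:3])[Cl:6]` as a bare carbon, C7, with two chlorines on it, swinging in on a triple bond. As drawn, from left to right, this step is an addition of a singlet carbene to an alkyne (a cyclopropene forms). Partner A is `[Cl:3][C:7][Cl:6]`, which bears Cl3, Cl6 and C7, and partner B is `CC[C:8]#[C:4]Cl`, which bears C4 and C8.

The drawing itself settles a few things. C8 carries the ethyl group and C4 carries a chlorine, while C7 keeps both Cl3 and Cl6. Two bonds form, C7-C8 and C7-C4. The product as drawn holds a three-membered ring with one double bond in it.

A carbene of this kind should be strongly electrophilic at its empty orbital. The forecaster reasoned that a triple bond should be a poorer nucleophile than a double bond. It reasoned that a three-membered ring holding a double bond should be costlier to make than one without. The chlorines on C7 should temper the carbene a little, and the chlorine on C4 should dull the triple bond as well. The forecaster concluded that the barrier would sit above that of an alkene. It expected a strongly downhill step to have an early transition state.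

The two ends of the triple bond should differ as well. The forecaster took the ethyl group to make C8 the better nucleophile, which is probably a mistake, as an alkyl group usually makes the far carbon, here C4, the more nucleophilic one. The chlorine on C4 should help that carbon carry positive charge through its lone pair. From that view of the ethyl group, the forecaster argued that both effects pulled the same way. The forecaster concluded that C7-C8 would be distinctly the shorter of the two forming bonds at the transition state and C7-C4 the longer. It pictured both forming distances as still long at that point.

Along the computed path, the path runs in one stage. The structure of the saddle point is the place to start, with the bond to C8. The optimised geometry has C7-C8 at 2.62 Å at the transition state. The forecast of 2.15 Å for C7-C8 was 0.47 Å too short. The other new bond comes with C7-C4 at 2.26 Å. The forecast of 2.50 Å for C7-C4 was 0.24 Å too long. Laid side by side, C7-C4 at the transition state, 2.26 Å, is shorter than C7-C8, 2.62 Å. For a yardstick, take C7-C8 at 1.48 Å at the product end of the path and C7-C4 at 1.45 Å.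

How far has each new bond come? For that question, the bond orders are of Wiberg's kind, in the IAO basis and the charges are IAO charges, at B3LYP-D3(BJ)/def2-SVP. The saddle point carries a C7-C8 bond order of 0.19 at the transition state and a C7-C4 bond order of 0.23. The triple bond of partner B stands at this point with a C8-C4 bond order of 2.49. Counted as progress, C7-C8 has made 16% of its change in bond order, and C7-C4 has made 19% of its change in bond order. At the transition state, C7-C4 and C7-C8 are about equally far along. The two forming bonds have made 18% of their change in bond order on average at the transition state. On where the saddle point stands along the path, the blind forecast that the transition state would be early holds: this is an early transition state.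

Which way does charge go between the partners? Partner B has given up 0.16 e of charge at the transition state, and partner A has taken up 0.16 e of charge at the transition state. Among the frontier orbitals, the gap from the HOMO of partner B to the LUMO of partner A at B3LYP-D3(BJ)/def2-SVP, 3.6 eV, is smaller than the gap from the HOMO of partner A to the LUMO of partner B at B3LYP-D3(BJ)/def2-SVP, 8.1 eV.

Energies come next: unless something else is named, an energy here is an electronic energy at ωB97M-V/def2-TZVP on geometries from B3LYP-D3(BJ)/def2-SVP in the gas phase, and a barrier is counted from the complex of the two partners. Bending the partners into shape has a price, and the electronic distortion energy of partner B at B3LYP-D3(BJ)/def2-SVP in the gas phase, 2.4 kcal/mol, is larger than that of partner A, 0.5 kcal/mol. The pair then shows an electronic interaction energy of -7.0 kcal/mol between the two distorted partners at the transition state at B3LYP-D3(BJ)/def2-SVP in the gas phase. Over the whole step, the calculation arrives at a -68.5 kcal/mol reaction energy in electronic energy between the minima at the two ends of the path at ωB97M-V/def2-TZVP//B3LYP-D3(BJ)/def2-SVP in the gas phase.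

The question left is the height of the climb. Keeping the structures of the saddle point and of the minima on both sides as B3LYP-D3(BJ)/def2-SVP gave them, the barrier in electronic energy above the complex of the two partners in the gas phase is 1.6 kcal/mol at B3LYP-D3(BJ)/def2-SVP, 1.3 kcal/mol at B3LYP/6-31G(d), 1.7 kcal/mol at M06-2X/6-31G(d), 4.1 kcal/mol at ωB97X-D/def2-SVP and 3.8 kcal/mol at ωB97M-V/def2-TZVP. The blind forecast of 12.0 kcal/mol for the barrier in electronic energy above the complex of the two partners at ωB97M-V/def2-TZVP//B3LYP-D3(BJ)/def2-SVP in the gas phase was 8.2 kcal/mol too high.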